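In `CCOC(=O)[C:5]#[N+:2][O-:8].CO[C:7]#[CH:3]>>CCOC(=O)[c:5]1[n:2][o:8][c:7](OC)[cH:3]1` two bonds have to be made: C5-C3 forms between the carbon of the one molecule and the hydrogen-bearing carbon of the other, and O8-C7 forms between the terminal oxygen of the one and the methoxy-bearing carbon of the other, while no bond is drawn as breaking. The molecule that brings C5 is a nitrile oxide, a chain of three atoms in which C5 is triply bonded to N2 and N2 is singly bonded to O8, with the formal positive charge on N2 and the formal negative charge on O8. An ethyl ester group sits on C5, joined through its carbonyl carbon. The molecule that brings C3 and C7 is methoxyethyne, a terminal alkyne with a triple bond between those two atoms. C3 bears one hydrogen, and C7 bears the methoxy group through its oxygen. The product is an isoxazole, its ring of five atoms new; both triple bonds of the drawing and both formal charges are gone from it. 42 reactions that we have computed ourselves make up a card (the numbers of one class's reactions, counted together) of this reaction's class: each is, as drawn, a 1,3-dipolar cycloaddition of a nitrile oxide to an alkyne; all of them pair a nitrile oxide with a terminal alkyne; where a reaction has more than one path, the card counts the one that bonds the substituted carbon of the alkyne to the oxygen end of the dipole. The setting: electronic energy, ωB97M-V/def2-TZVP//B3LYP-D3(BJ)/def2-SVP, the gas phase; a barrier is measured from the separated molecules. From 8.6 kcal/mol to 14.7 kcal/mol run the middle eight tenths of the card's barriers; the median of all is 11.2 kcal/mol. The card checks itself: one member is left out and estimated by the median of the rest, and so each in turn; the mean miss is 2.3 kcal/mol, and for 50% of the members the estimate comes within two kcal/mol. This reaction's own estimate, made without it, is 11.1 kcal/mol. The barrier that the calculation finds for this reaction is 11.3 kcal/mol. Among the card's barriers this one lies inside the span that holds eight of ten. The estimate is 0.2 kcal/mol too low; this miss is smaller than the card's mean error, 2.3 kcal/mol. At the saddle point, C5-C3 measures 2.10 Å to 2.21 Å in eight of ten of the card's reactions, 2.16 Å by the card's estimate and 2.13 Å in the calculation; O8-C7 measures 2.39 Å to 3.02 Å in eight of ten of the card's reactions, 2.68 Å by the card's estimate and 2.96 Å in the calculation.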